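The molecule is a secondary amide: a carbonyl group with a methylamino group on one side and an isopropyl group on the other. The product as drawn is a cyclopropane ring that carries a hydroxyl group and the methylamino group on one ring carbon and a methyl group on the neighbouring one. The labelled reaction is `CN[C:6](C(C)[CH3:2])=[O:3]>>CN[C@@:6]1([OH:3])[C@H](C)[CH2:2]1`. The bonds C6-C2 and O3-H2 form, and C2-H2 breaks.

Bond by bond, the Wiberg order (IAO basis, at B3LYP-D3(BJ)/def2-SVP) at the reactant end of the path, then at the transition state, then at the product end: C6-C2 0.01, 0.29, 0.95; O3-H2 0.00, 0.70, 0.86; C2-H2 0.96, 0.12, 0.00; C6-O3 1.69, 1.15, 0.95.

C2-H2 is a bond between a methyl carbon of the isopropyl group and one of its hydrogens, and C6-C2 closes the three-membered ring of the product; in the calculation, at the transition state C2-H2, which breaks, has gone through 87% of its change in bond order, the most among the bonds that form or break, and C6-C2, which forms, through 31%, the least. In the mode that belongs to the single imaginary frequency of 513i cm-1 at the transition state, C2-H2 has the largest share of the stretching of the three forming and breaking bonds: 86%.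

The IAO charges on the named atoms, at B3LYP-D3(BJ)/def2-SVP, in e, again at the reactant end of the path, the transition state and the product end: C2 -0.38, -0.65, -0.30; H2 0.14, 0.35, 0.34; O3 -0.50, -0.48, -0.54; C6 0.42, 0.40, 0.28.

C2 is the methyl carbon of the isopropyl group that becomes the methylene member of the cyclopropane ring; C2 is more negative at the transition state than at either end of the path: by 0.27 e than at the reactant end, by 0.35 e than at the product end. H2 is the hydrogen that starts on this methyl carbon and ends in the hydroxyl group on O3, the former carbonyl oxygen; among the named atoms H2 has become more positive by 0.21 e on the way to the transition state, more than any other. The Wiberg orders of an atom's own changing bonds, summed at the reactant end of the path, then at the transition state, then at the product end: C2 (C6-C2 and C2-H2): 0.97, 0.41, 0.95, with its lowest value at the transition state; H2 (O3-H2 and C2-H2): 0.96, 0.82, 0.86, with a value at the transition state that is neither its lowest nor its highest by as much as 0.10. Where a labelled atom with two or more changing bonds is more negative at the transition state than at either end of the path, the sum of these bonds' orders is lowest at the transition state, by 0.10 or more against both ends, in 95 of every 100 such atoms in the steps computed for this set as this one was, neither lowest nor highest by that much in 5, and highest in 0; C2 belongs to the 95 with the lowest sum at the transition state.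

For the passage of H2 to O3 with closure of the ring at C6, through a transition state in which the reacting atoms form a ring of four atoms, the calculation gives a barrier of 79.7 kcal/mol in electronic energy above the minimum at the reactant end of the path at ωB97M-V/def2-TZVP//B3LYP-D3(BJ)/def2-SVP in the gas phase.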